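What did the forecaster have in hand, and what was missing? It had the two drawn structures, the reactant `[H]/N=[C:8]1/C[CH:4]=[C:5](O)[C:2]1=O` and the product `[H]/N=C1/CC1C(O)=C=O`, the list of bonds that change, and the method to be used. It had no energy, no length and no bond order from any calculation.

What can anyone read off the drawings? The reactant is a five-membered ring. In it the imine carbon C8 is bonded to the ketone carbon C2, and C2 is bonded to C5, which bears the hydroxyl group. C8-C4 forms and C2-C8 breaks. C8, the methylene carbon and C4 then make up a three-membered ring, and C5 and C2 stand outside it as a chain that ends in a ketene. The reacting atoms C8, C4, C5 and C2 form a ring of four atoms at the saddle point.

How did the reasoning run from there? The forecaster reasoned that the reactant would be a conjugated and comfortable ring. It thought that the product would pile up a small ring, an imine attached to that ring and a ketene, and that the conjugation would be given up. The forecaster judged that the hydroxyl group and the imine nitrogen could offer some help, but that this help would not pay for what is built. The barrier was therefore expected to lie above that of ordinary pericyclic steps. The forecaster inferred that a step so costly in energy should have a late transition state. At that point the old bond should be all but cut, and the new bond was expected to be on its way to closing.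

Which question comes first once numbers are allowed? The geometry of the saddle point. For the new bond the optimised structure has a C8-C4 distance of 1.72 Å at the transition state, against a C8-C4 distance of 1.49 Å at the product end of the path. On this length, the blind forecast of 1.90 Å for C8-C4 at the transition state was 0.18 Å too long. What of the bond that is given up? It starts from a C2-C8 distance of 1.51 Å at the reactant end of the path, and the saddle point shows a C2-C8 distance of 2.02 Å at the transition state. The forecast of 2.15 Å for C2-C8 was 0.13 Å too long, which counts as a hit.

Lengths alone do not tell how far a bond has changed, and for that a scale has to be fixed: bond orders are Wiberg bond orders in the IAO basis and charges are IAO charges. On that scale C8-C4 has made 64% of its change in bond order at the transition state, and C2-C8 has made 62% of its change in bond order. The calculation also finds a synchronicity of 0.99 at the transition state, and the path runs in one stage. Where, then, does the saddle point stand along the path? The blind forecast that the transition state would be late holds: this is a late transition state.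

How high is the climb? Before any energy the convention has to be known: the level is B3LYP-D3(BJ)/def2-SVP in the gas phase and the energies are given in electronic energy, unless something else is named; a barrier is counted from the minimum at the reactant end of the path. The two ends of the path are separated by a reaction energy in electronic energy between the minima at the two ends of the path at B3LYP-D3(BJ)/def2-SVP in the gas phase that comes to 61.2 kcal/mol. Over the saddle point the molecule meets an 88.6 kcal/mol barrier in electronic energy above the minimum at the reactant end of the path at B3LYP-D3(BJ)/def2-SVP in the gas phase. Concerning that height, the blind forecast of 52.0 kcal/mol for the barrier in electronic energy above the minimum at the reactant end of the path at B3LYP-D3(BJ)/def2-SVP in the gas phase was 36.6 kcal/mol too low.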